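Student: In `N#CC[C:9]#[N+:5][S-:4].CO[C@H](C)[CH:6]=[O:7]>>CO[C@H](C)[C@@H:6]1[C:9](CC#N)=[N:5][S:4][O:7]1`, which bonds change, which molecule gives electrons, and how high is the barrier?

Tutor: Begin with the frontier orbitals of the two molecules, and give the molecules their names as we go: partner A is `N#CC[C:9]#[N+:5][S-:4]`, which bears S4, N5 and C9, and partner B is `CO[C@H](C)[CH:6]=[O:7]`, which bears C6 and O7. Partner A has the HOMO of partner A at -6.3 eV at B3LYP-D3(BJ)/def2-SVP and the LUMO of partner A at -1.1 eV at B3LYP-D3(BJ)/def2-SVP. Partner B has the HOMO of partner B at -7.1 eV at B3LYP-D3(BJ)/def2-SVP and the LUMO of partner B at -0.9 eV at B3LYP-D3(BJ)/def2-SVP. Now pair each filled orbital with the empty orbital of the other molecule. Which pairing has the narrower gap? The gap from the HOMO of partner A to the LUMO of partner B at B3LYP-D3(BJ)/def2-SVP, 5.4 eV, is smaller than the gap from the HOMO of partner B to the LUMO of partner A at B3LYP-D3(BJ)/def2-SVP, 6.0 eV. Whether charge moves that way is a question for the transition state, and we will come back to it there.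

Next, the name of the step. The step drawn here, read from left to right, is a 1,3-dipolar cycloaddition of a nitrile sulfide to a carbonyl group. This way round is computed here as a rival to the other one; whether partners of these two kinds take it in an experiment is not said here.

Now read the structures atom by atom. In partner A, C9 is triply bonded to N5 and carries a methylene group that bears a cyano group. N5 is bonded to S4, and as drawn N5 has a positive formal charge and S4 a negative one. In partner B, C6 is the carbonyl carbon, double bonded to O7, and its neighbour is a stereocentre with a methoxy group and a methyl group. Two bonds form: C9-C6 and S4-O7. The C6-O7 double bond drops to a single bond, and the triple bond C9-N5 becomes a double bond. The product `CO[C@H](C)[C@H]1OSN=C1CC#N` holds a five-membered ring.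

So how far has each of these bonds come at the transition state? The optimised structure has lengths of 2.00 Å for C9-C6 and 2.48 Å for S4-O7 at the transition state. For comparison, the path ends with C9-C6 at 1.53 Å at the product end of the path and S4-O7 at 1.72 Å. The bond orders are of Wiberg's kind, in the IAO basis and the charges are IAO charges, at B3LYP-D3(BJ)/def2-SVP. The two new bonds show a C9-C6 bond order of 0.42 at the transition state and an S4-O7 bond order of 0.26. C9-C6 has made 43% of its change in bond order, and S4-O7 has made 31% of its change in bond order. On average the two forming bonds stand at 37% of their change in bond order. The two multiple bonds show a C9-N5 bond order of 2.04 and a C6-O7 bond order of 1.55. Where between reactants and product does this structure lie? The saddle point is early. Does an intermediate interrupt the path? The path has a single stage, and the saddle point has a single imaginary frequency of 419i cm-1.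

Now back to your question: which partner gives electrons? Partner A has given up 0.19 e of charge at the transition state, and partner B has taken up 0.19 e of charge at the transition state. Look at S4 in partner A: it carries -0.09 e on S4 at the reactant end of the path, then 0.25 e on S4 at the transition state. O7 in partner B carries -0.36 e on O7 at the reactant end of the path, then -0.45 e on O7 at the transition state.

That leaves the climb and the place where the step ends. What follows is free energy (low modes after Grimme, 1 atm) at ωB97M-V/def2-TZVP on geometries from B3LYP-D3(BJ)/def2-SVP in the gas phase wherever nothing else is named, with each barrier counted from the complex of the two partners. This step has a barrier of 20.6 kcal/mol in free energy (low modes after Grimme, 1 atm) above the complex of the two partners at ωB97M-V/def2-TZVP//B3LYP-D3(BJ)/def2-SVP in the gas phase. It ends with a reaction energy of -22.8 kcal/mol in free energy (low modes after Grimme, 1 atm) between the minima at the two ends of the path at ωB97M-V/def2-TZVP//B3LYP-D3(BJ)/def2-SVP in the gas phase.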